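`C[C:7]1(C)[O:8][CH:2]=[C:3]1F>>C[C:7](C)=[C:3](F)[CH:2]=[O:8]`
`C[C:7]1(C)[O:8][CH:2]=[C:3]1C#N>>C[C:7](C)=[C:3](C#N)[CH:2]=[O:8]`

As drawn, from left to right, either reaction is a four-electron ring opening of a 2H-oxete.

The ring and the bond changes stay the same in the fluoro member and the cyano member. Each starting molecule has a four-membered ring of one oxygen and three carbons, with one carbon-carbon double bond in the ring and one ring carbon carrying two methyl groups. By the labels, O8 is joined to C7 and C2, C2 carries a hydrogen and is double-bonded to C3, and C3 closes the ring to C7. O8-C7 breaks and no new bond forms. O8-C2 rises to a double bond, C3-C7 rises to a double bond, and C2-C3 drops to a single bond. The one group that changes sits on C3: fluorine in the fluoro member, a cyano group in the cyano member. C3 neither gains nor loses a bond; it stands next to C7, one end of the bond that breaks. Each product is an open-chain aldehyde, with C2 as the aldehyde carbon and the group still on C3.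

The two barriers have one kind of zero: the reactant at its lowest located minimum; all barriers here are electronic energies from one level, B3LYP-D3(BJ)/def2-SVP; both media are asked on one set of geometries, optimised in the gas phase; which barrier is the lower is said only for gaps over 1.0 kcal/mol.

In the gas phase the calculation gives 25.7 kcal/mol for the fluoro member and 22.4 kcal/mol for the cyano member; the cyano member's is the lower by 3.3 kcal/mol.

The barriers in a conductor-like polarizable continuum model of acetonitrile are 23.7 kcal/mol for the fluoro member and 19.6 kcal/mol for the cyano member: the cyano member has the lower one, by 4.1 kcal/mol.

From the gas phase to the conductor-like model of acetonitrile the fluoro member's barrier moves by -2.0 kcal/mol and the cyano member's by -2.8 kcal/mol; the gap between the two, counted as the cyano member's barrier less the fluoro member's, changes from -3.3 kcal/mol to -4.1 kcal/mol, by 0.8 kcal/mol.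

For the 368 pairs counted in this class, which 264 reactions make up, by size, the median move is 1.8 kcal/mol for a barrier and 0.4 kcal/mol for a gap, and eight gaps of ten move by 0.9 kcal/mol or less; where the gap is called in the gas phase, in 296 pairs, the order holds in the conductor-like model of acetonitrile in 287, turns in none and is too close to call in 9; this pair is among those counted.

Where a further pair of the class comes in, the gap in the gas phase carries over to the conductor-like model of acetonitrile as it is, within 0.9 kcal/mol in eight cases of ten; a barrier by itself moves by 1.8 kcal/mol in the median, at least twice as far as a gap (0.4 kcal/mol); none of these numbers says how accurate the continuum model is.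

Here the gap moves by 0.8 kcal/mol and so lies within the 0.9 kcal/mol that eight of ten keep; the pair's order holds: the cyano member has the lower barrier in the gas phase and in the conductor-like model of acetonitrile.

How often such an estimate holds was counted on some computed cases of the class; for further cases it may hold less often.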